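`[cH:2]1[cH:6][n:3][n:5][cH:8][n:11]1.C/[CH:4]=[CH:9]/Sc1ccccc1>>C[C@H:4]1[C@@H:6]2[CH:2]=[N:11][C@@H:8]([N:5]=[N:3]2)[C@@H:9]1Sc1ccccc1`

`[cH:2]1[cH:6][n:3][n:5][cH:8][n:11]1.CC(C)/[CH:9]=[CH:4]/C>>CC(C)[C@@H:9]1[C@H:8]2[N:5]=[N:3][C@H:6]([CH:2]=[N:11]2)[C@H:4]1C`

The pair shown is made of two reactions of a single class: each time, from left to right as drawn, a Diels-Alder reaction of an azine with an alkene or allene.

Both the phenylthio member and the isopropyl member begin with the same azine, a six-membered ring of C2, C6, N3, N5, C8 and N11, and each pairs it with an open-chain alkene that carries a methyl group on C4. The left-hand side of each reaction is therefore two separate molecules, and the right-hand side is one bicyclic molecule. In that molecule, C6 and C8 are the bridgeheads, and three two-atom bridges link them: C2 and N11, N3 and N5, C4 and C9. Two bonds are present on the right-hand side and absent on the left: C6-C4 and C8-C9. No link between two atoms is gone. What is gone is the double bond C4-C9, which is a single bond on the right-hand side, along with the ring bonding of the azine: C6-N3, N5-C8, C2-C6 and C8-N11 are single bonds in the bicycle, whereas N3-N5 and C2-N11 are double bonds. The one group that is changed stands on C9. In the phenylthio member it is joined to C9 through sulfur, and in the isopropyl member through the central carbon of the isopropyl group. On the left-hand side, C9 is an alkene carbon; on the right-hand side, it is a bridge carbon bonded to C4 and C8. On both sides, then, the group stands directly on an atom whose bonds change.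

The four numbers rest on the structures optimised in the gas phase; both reaction energies are defined alike: the difference between the separate, relaxed molecules of the two sides, with the left-hand side subtracted; neither the kind of energy nor the level changes: each number is an electronic reaction energy at B3LYP-D3(BJ)/def2-SVP; two reaction energies within 1.0 kcal/mol of each other are too close to call; otherwise the more negative one is named as the lower.

Taken in the gas phase, the reaction energy is -14.2 kcal/mol in the phenylthio member's case and -15.1 kcal/mol in the isopropyl member's: too close to call, the difference being 0.9 kcal/mol.

In a conductor-like polarizable continuum model of toluene, -13.1 kcal/mol is computed as the reaction energy of the phenylthio member, -14.6 kcal/mol as that of the isopropyl member: a difference of 1.5 kcal/mol, and the isopropyl member lies lower.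

The difference, the isopropyl member's reaction energy less the phenylthio member's, is itself a reaction energy: that of a formal exchange, the isopropyl member's reaction run forwards and the phenylthio member's run backwards.

Between the gas phase and the conductor-like model of toluene the shifts in reaction energy are +1.1 kcal/mol for the phenylthio member, +0.5 kcal/mol for the isopropyl member; the difference between the two changes by 0.6 kcal/mol, from -0.9 kcal/mol to -1.5 kcal/mol.

From 277 reactions of this class 319 pairs were formed and counted: by size, reaction energies shift by 0.9 kcal/mol in the median and differences change by 0.4 kcal/mol; eight in ten differences change by no more than 0.7 kcal/mol; of 233 pairs with a lower member in the gas phase, that member is still the lower in the conductor-like model of toluene in 217, the other one in none, and the call is too close in 16; this pair is one of the pairs counted for the class.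

If a pair is a new one of this class, take the difference in the conductor-like model of toluene to be its value in the gas phase: within 0.7 kcal/mol of that value eight times out of ten; of the 233 ranked pairs the ranking survives in 217; for a single reaction energy the median shift is 0.9 kcal/mol: at least twice a difference's 0.4 kcal/mol; the 0.7 kcal/mol reflects how the differences scatter, not how accurate the continuum model is.

Carried over unchanged, this pair's difference would be off by 0.6 kcal/mol, within the 0.7 kcal/mol allowed; no ranking can be given in the gas phase; in the conductor-like model of toluene the isopropyl member is the lower.

How often such an estimate holds was counted on some computed cases of the class; for further cases it may hold less often.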